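The hydrogen member: `[CH:4]#[N+:8][O-:9].CC[C:5](C)=[S:7]>>CC[C@@:5]1(C)[O:9][N:8]=[CH:4][S:7]1`

The methyl member: `C[C:4]#[N+:8][O-:9].CC[C:5](C)=[S:7]>>CC[C@@:5]1(C)[O:9][N:8]=[C:4](C)[S:7]1`

The pair shown is made of two reactions of a single class: from left to right as drawn, a 1,3-dipolar cycloaddition of a nitrile oxide to a thiocarbonyl group each time.

Both reactions share one partner on the left-hand side, the thiocarbonyl compound `CC[C:5](C)=[S:7]`, in which C5 carries S7 by a double bond. Beside it stands a nitrile oxide: `[CH:4]#[N+:8][O-:9]` in the hydrogen member, `C[C:4]#[N+:8][O-:9]` in the methyl member, each with the chain C4, N8, O9, a triple bond C4-N8, and formal charges on N8 and O9. The right-hand side of each reaction is one molecule, `CC[C@@:5]1(C)[O:9][N:8]=[CH:4][S:7]1` in the hydrogen member and `CC[C@@:5]1(C)[O:9][N:8]=[C:4](C)[S:7]1` in the methyl member, with a ring of five atoms: C5, O9, N8, C4, S7. Its new bonds are C4-S7 and O9-C5. C4-N8 is drawn there as a double bond, S7-C5 drops to a single bond, and the formal charges are gone. The one group changed stands on C4: a hydrogen atom in the hydrogen member, a methyl group in the methyl member. On both sides of each reaction it sits directly on C4, an atom whose bonds change.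

Either member's reaction energy is a difference between the separate, relaxed molecules of the two sides: right-hand side less left-hand side; which member has the lower, that is the more negative, reaction energy is said only for differences above 1.0 kcal/mol; only the level changes; the reaction energies stay electronic and in the gas phase; the four numbers rest on the structures optimised at B3LYP-D3(BJ)/def2-SVP.

For the reaction energy at B3LYP/def2-SVP the calculation returns -36.5 kcal/mol for the hydrogen member and -35.2 kcal/mol for the methyl member: the hydrogen member is lower in reaction energy by 1.3 kcal/mol.

At B3LYP-D3(BJ)/def2-SVP, -42.2 kcal/mol is computed as the reaction energy of the hydrogen member, -42.1 kcal/mol as that of the methyl member, 0.1 kcal/mol from each other: no lower member is named.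

On paper, the methyl member's reaction forwards and the hydrogen member's backwards add up to an exchange, whose energy is the methyl member's reaction energy less the hydrogen member's.

The step from B3LYP/def2-SVP to B3LYP-D3(BJ)/def2-SVP changes the reaction energy of the hydrogen member by -5.7 kcal/mol and that of the methyl member by -6.9 kcal/mol; the difference reads +1.3 kcal/mol at B3LYP/def2-SVP and +0.1 kcal/mol at B3LYP-D3(BJ)/def2-SVP and so changes by 1.2 kcal/mol.

For this class the count runs over 83 pairs, which draw on 59 reactions: 1.2 kcal/mol is the median size of a difference's change, 6.5 kcal/mol that of a reaction energy's shift; in eight pairs out of ten the change is 1.5 kcal/mol or less; ranking is possible at B3LYP/def2-SVP for 66 pairs: at B3LYP-D3(BJ)/def2-SVP the ranking comes out the same in 51, opposite in none, too close to call in 15; this pair was itself counted.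

If the pair is a new one of this class, the difference at B3LYP-D3(BJ)/def2-SVP can be put equal to the one at B3LYP/def2-SVP, a rule that is off by 1.5 kcal/mol or less eight times out of ten; the ranking is kept in 51 of 66 ranked pairs; the 1.2 kcal/mol of a difference compares with 6.5 kcal/mol for a reaction energy on its own: at least double; whether either level is right in itself, these counts do not say.

This pair's own difference changes by 1.2 kcal/mol between the two settings, within the rule's 1.5 kcal/mol; at B3LYP/def2-SVP the lower reaction energy belongs to the hydrogen member; at B3LYP-D3(BJ)/def2-SVP the call is too close.

How often such an estimate holds was counted on some computed cases of the class; for further cases it may hold less often.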